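The reactant `C/C(C1CCC1)=[C:1]1\[CH2:3][C:8](=O)[O:5]1` contains a four-membered ring of C1, C3, C8 and O5. C1 is the ring carbon that carries the exocyclic double bond, and the other carbon of that double bond bears a methyl group and a cyclobutyl group. C1 is also bonded to the ring oxygen O5 and to C3, a methylene group. C3 links C1 to C8, the carbonyl carbon, which holds an exocyclic oxygen and closes the ring through O5. The step as drawn is `C/C(C1CCC1)=[C:1]1\[CH2:3][C:8](=O)[O:5]1>>CC(C1CCC1)=[C:1]=[O:5].O=[C:8]=[CH2:3]`. The step drawn here, read from left to right, is a [2+2] cycloreversion of a 4-alkylidene beta-lactone to two ketenes.

Reading the two sides, two bonds break and none forms: C3-C1 and C8-O5, which share no atom and stand opposite each other in the ring. The ring bonds C3-C8 and O5-C1 stay in place, and each rises to a double bond. C8 with its exocyclic oxygen and C3 make up the ketene `[CH2:3]=[C:8]=O`, in which C3 is the methylene end. C1 with O5 and the alkylidene carbon make up the substituted ketene `CC(=C=O)C1CCC1`, which keeps the methyl and cyclobutyl groups of the reactant.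

Both breaking bonds can be followed along the computed path by length and bond order. The bond orders are of Wiberg's kind, in the IAO basis. Energies are given in electronic energy at B3LYP-D3(BJ)/def2-SVP in the gas phase, unless something else is named, and a barrier is counted from the minimum at the reactant end of the path.

On the computed path, the atoms to watch are C8 and O5 of the one ring bond and C3 and C1 of the other: 24% into the stretch of the path in which the bonds change, the electronic energy at B3LYP-D3(BJ)/def2-SVP in the gas phase stands at 37.2 kcal/mol above the minimum at the reactant end of the path; C3-C1 is 1.53 Å long (bond order 0.93), C8-O5 is 1.79 Å long (0.60). Do C8-O5 and C3-C1 change together or one after the other? Along the path C8-O5 changes before C3-C1. C8-O5 reaches half of its change at 30% of the stretch of the path in which the bonds change, while C3-C1 reaches half of its change at 71% of that stretch. Along the path the bonds change in one stage.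

Where on the path does the transition state lie? The transition state lies at 58% of the stretch of the path in which the bonds change. How high does it stand? The calculation gives a 51.4 kcal/mol barrier in electronic energy above the minimum at the reactant end of the path at B3LYP-D3(BJ)/def2-SVP in the gas phase. Beside it stands a 54.1 kcal/mol barrier in electronic energy above the minimum at the reactant end of the path at ωB97M-V/def2-TZVP//B3LYP-D3(BJ)/def2-SVP in the gas phase. Which of C8-O5 and C3-C1 has come further at the transition state? At the transition state, C8-O5 is further along than C3-C1. And how far have the two breaking bonds come by their bond orders? The two breaking bonds have made 57% of their change in bond order at the transition state, on average: by that measure (under 40% early, over 60% late) it is central; where it lies on the way, in per cent of the stretch, is another measure.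

Beyond the saddle point, the bonds to look at are again C3-C1 and C8-O5: 75% into the stretch of the path in which the bonds change, the electronic energy at B3LYP-D3(BJ)/def2-SVP in the gas phase stands at 48.9 kcal/mol above the minimum at the reactant end of the path; C3-C1 is 1.92 Å long (bond order 0.41), C8-O5 is 2.70 Å long (0.07). At 75% of that stretch the path is not yet at its end: the energy there lies 21.9 kcal/mol above the minimum at the product end of the path. The step carries a reaction energy in electronic energy between the minima at the two ends of the path at B3LYP-D3(BJ)/def2-SVP in the gas phase that comes to 27.0 kcal/mol.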